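`COC(=O)c1cccc[c:5]1[O:8][C:4](SC)=[S:9]>>COC(=O)c1cccc[c:5]1[S:9][C:4](SC)=[O:8]`

`CS[C:4](=[S:9])[O:8][c:5]1ccccc1-c1ccc(Br)cc1>>CS[C:4]([S:9][c:5]1ccccc1-c1ccc(Br)cc1)=[O:8]`

Read from left to right, both reactions drawn here are of one class: each is a 1,3 shift of an aryl group from oxygen to sulfur in O-aryl thiono compounds.

In the methoxycarbonyl member and the 4-bromophenyl member alike, the reacting unit is the same: a benzene ring bears oxygen O8 at its carbon C5, and O8 is joined to C4, a thiocarbonyl carbon that holds S9 by a double bond and also carries a methylsulfanyl group. In both reactions C5-S9 forms and C5-O8 breaks, while O8-C4 rises to a double bond and C4-S9 drops to a single bond. The one group that is changed stands on the ring carbon directly bonded to C5, next to the atom that exchanges oxygen for sulfur. In the methoxycarbonyl member this substituent is an ester group, attached to the ring through its carbonyl carbon, with a methoxy group on that carbon. In the 4-bromophenyl member it is a second benzene ring, joined to the first by a carbon-carbon single bond and bearing bromine at the position opposite that link. No bond of either group changes in the drawing. Each product has its aryl ring on S9, and C4 is now a carbonyl carbon, doubly bonded to O8 and singly bonded to S9 and to the sulfur of the methylsulfanyl group. The ester group remains on the ring in the methoxycarbonyl member's product, and the bromine-bearing ring remains in the 4-bromophenyl member's product.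

Electronic energy and the level B3LYP-D3(BJ)/def2-SVP apply to every barrier here; a barrier means, for both members, the height above the reactant at its lowest located minimum; two barriers that lie 1.0 kcal/mol or less apart count as too close to call; no structure is optimised anew in the solvent model: the geometries are the gas-phase ones.

For the methoxycarbonyl member the barrier in the gas phase is 39.6 kcal/mol, for the 4-bromophenyl member it is 40.8 kcal/mol: the two lie 1.2 kcal/mol apart, and the methoxycarbonyl member has the lower barrier.

In a conductor-like polarizable continuum model of toluene one finds a barrier of 40.0 kcal/mol for the methoxycarbonyl member and of 41.4 kcal/mol for the 4-bromophenyl member; the gap is 1.4 kcal/mol, and the lower barrier is the methoxycarbonyl member's.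

Set against the gas phase, the conductor-like model of toluene moves the methoxycarbonyl member's barrier by +0.4 kcal/mol and the 4-bromophenyl member's by +0.6 kcal/mol; with its sign, as the 4-bromophenyl member's barrier less the methoxycarbonyl member's, the gap reads +1.2 kcal/mol and then +1.4 kcal/mol: a move of 0.2 kcal/mol.

With 160 pairs of 145 reactions of this class counted, a gap moves by 0.1 kcal/mol in the median where a barrier moves by 0.2 kcal/mol (sizes alone), and by 0.3 kcal/mol or less in eight pairs of ten; where the gap is called in the gas phase, in 41 pairs, the order holds in the conductor-like model of toluene in 33, turns in none and is too close to call in 8; this pair is one of those counted.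

Should a further pair of this class come up, the gap in the gas phase carries over to the conductor-like model of toluene as it is, within 0.3 kcal/mol in eight cases of ten; against a gap's 0.1 kcal/mol, a barrier's own median move is 0.2 kcal/mol: twice as much or more; the 0.3 kcal/mol comes from the spread of the gaps' moves and says nothing of the error of the continuum model.

For this pair the gap's move is 0.2 kcal/mol: within the 0.3 kcal/mol that covers eight cases of ten; and the order stands: the lower barrier is the methoxycarbonyl member's in the gas phase and in the conductor-like model of toluene.

How often such an estimate holds was counted on some computed cases of the class; for further cases it may hold less often.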